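Student: How high is the barrier of this step, and what does that number depend on?

Tutor: Start with the groups on the reacting atoms in `CO[B:6](OC)[CH2:3]/[CH:1]=[CH:2]/Cl.FC(F)[CH:7]=[O:5]>>CO[B:6](OC)[O:5][C@@H:7](C(F)F)[C@@H:2](Cl)[CH:1]=[CH2:3]`. B6 carries two methoxy groups and sits on C3, the methylene end of the allyl chain. C2 bears a chlorine, and C7, the aldehyde carbon, bears a difluoromethyl group. As drawn, from left to right, this step is an allylboration of an aldehyde. The new bonds are C2-C7 and B6-O5, and C3-B6 breaks. C1-C3 rises to a double bond. C2-C1 drops to a single bond, and so does O5-C7. At the transition state the reacting atoms form a ring of six atoms, a boat.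

What might one expect from these structures? The forecaster reasoned that the difluoromethyl group on C7 would make the carbonyl strongly electrophilic and lower the barrier. It reasoned that the methoxy groups on boron would temper its Lewis acidity and raise the barrier somewhat. The chlorine on C2 was thought to slow the carbon-carbon bond formation slightly. The forecaster assumed that the boat would cost energy. The forecaster judged that trading a carbon-boron bond and a carbon-oxygen pi bond for a boron-oxygen bond and a carbon-carbon sigma bond would run downhill. It mistakenly expected the difluoromethyl group to temper that a little, whereas such an electron-withdrawing group makes addition to a carbonyl more downhill.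

Now the calculation. For what comes next, energies are given in electronic energy at ωB97M-V/def2-TZVP//B3LYP-D3(BJ)/def2-SVP in the gas phase, unless something else is named, and a barrier is counted from the separated molecules. The calculation finds a barrier in electronic energy above the separated molecules at ωB97M-V/def2-TZVP//B3LYP-D3(BJ)/def2-SVP in the gas phase that comes to 13.2 kcal/mol. The blind forecast of 17.0 kcal/mol for the barrier in electronic energy above the separated molecules at ωB97M-V/def2-TZVP//B3LYP-D3(BJ)/def2-SVP in the gas phase lies 3.8 kcal/mol over the calculated value.

The starting point comes next. Counted from the complex of the two partners, the same saddle point has a barrier in electronic energy above the complex of the two partners at ωB97M-V/def2-TZVP//B3LYP-D3(BJ)/def2-SVP in the gas phase that comes to 19.0 kcal/mol. Counted from the complex of the two partners the barrier in electronic energy at B3LYP-D3(BJ)/def2-SVP in the gas phase is 8.9 kcal/mol higher than counted from the separated molecules. Keep basis-set superposition in mind: with a double-zeta basis, partners that sit close use each other's basis functions, so the complex and the saddle point both come out a few kcal/mol too low relative to the separated molecules.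

Now keep the geometries fixed and change only the method behind the energy. The barrier in electronic energy above the separated molecules in the gas phase, always with the saddle point and the minima on both sides as optimised at B3LYP-D3(BJ)/def2-SVP, comes to 5.2 kcal/mol at B3LYP-D3(BJ)/def2-SVP, 16.0 kcal/mol at B3LYP/6-31G(d), 6.6 kcal/mol at M06-2X/6-31G(d), 3.2 kcal/mol at PBE0-D3(BJ)/def2-SVP and 13.2 kcal/mol at ωB97M-V/def2-TZVP. Take the shifts one at a time. Going from B3LYP-D3(BJ)/def2-SVP to B3LYP/6-31G(d)//B3LYP-D3(BJ)/def2-SVP, in electronic energy in the gas phase, raises the barrier, counted from the separated molecules, by 10.9 kcal/mol. In the second case, going from B3LYP-D3(BJ)/def2-SVP to M06-2X/6-31G(d)//B3LYP-D3(BJ)/def2-SVP, in electronic energy in the gas phase, raises the barrier, counted from the separated molecules, by 1.5 kcal/mol. In the third, going from B3LYP-D3(BJ)/def2-SVP to PBE0-D3(BJ)/def2-SVP//B3LYP-D3(BJ)/def2-SVP, in electronic energy in the gas phase, lowers the barrier, counted from the separated molecules, by 2.0 kcal/mol.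

That leaves where the step leads. The path ends with a -41.9 kcal/mol reaction energy in electronic energy between the minima at the two ends of the path at ωB97M-V/def2-TZVP//B3LYP-D3(BJ)/def2-SVP in the gas phase. The same two minima give a -41.2 kcal/mol reaction energy in electronic energy between the minima at the two ends of the path at B3LYP-D3(BJ)/def2-SVP in the gas phase. The two sides also have a -50.2 kcal/mol reaction energy in electronic energy between the separate, relaxed molecules of the two sides at ωB97M-V/def2-TZVP//B3LYP-D3(BJ)/def2-SVP in the gas phase. On the energy of the whole step, the blind forecast of -23.0 kcal/mol for the reaction energy in electronic energy between the separate, relaxed molecules of the two sides at ωB97M-V/def2-TZVP//B3LYP-D3(BJ)/def2-SVP in the gas phase lies 27.2 kcal/mol over the calculated value.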